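I start with the ring in which the bonds change, and I read it straight from the drawing: `C[CH:6]=[N+:1]=[N-:2].C[C:5](C)=[N:4]C(F)(F)F>>C[C@H:6]1[N:1]=[N:2][N:4](C(F)(F)F)[C:5]1(C)C`. The product ring has five atoms: C6, N1, N2, N4 and C5. The step drawn here, read from left to right, is a 1,3-dipolar cycloaddition of a diazo compound to an imine. Partner A is `C[CH:6]=[N+:1]=[N-:2]`, which bears N1, N2 and C6, and partner B is `C[C:5](C)=[N:4]C(F)(F)F`, which bears N4 and C5.

Now the bonds. Two bonds form: C6-C5 and N2-N4. C6-N1 drops to a single bond. C5-N4 drops to a single bond too. Next, the groups. C6 carries a methyl group and a hydrogen. C5 carries two methyl groups. N4 carries the trifluoromethyl group.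

That leaves me with my questions. How far has each new bond come at the saddle point? Which partner gives electrons? What does it cost to bend each partner into shape? How high is the barrier, and where does the step end?

I take the geometry now. The optimised saddle point has 2.03 Å for C6-C5 and 2.30 Å for N2-N4 at the transition state. For comparison, the product end of the path has C6-C5 measuring 1.56 Å at the product end of the path and N2-N4 measuring 1.39 Å.

Lengths alone leave me wanting a second measure. Bond orders are Wiberg bond orders in the IAO basis and charges are IAO charges, at B3LYP-D3(BJ)/def2-SVP. The saddle point carries a C6-C5 bond order of 0.49 at the transition state and an N2-N4 bond order of 0.24. In the calculation, C6-C5 has covered 51% of the way to its product bond order, and N2-N4 has covered 22% of the way to its product bond order. Along the path N2-N4 lags behind C6-C5. The path has a single stage, and the transition state is early.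

I move on to the electrons. Which way does charge flow? In the computed structure, partner A has given up 0.28 e of charge at the transition state, and partner B has taken up 0.28 e of charge at the transition state. The orbitals come next: the gap from the HOMO of partner B to the LUMO of partner A at B3LYP-D3(BJ)/def2-SVP, 6.5 eV, is larger than the gap from the HOMO of partner A to the LUMO of partner B at B3LYP-D3(BJ)/def2-SVP, 4.5 eV.

Energies are my last job, and I fix the convention here. Energies are given in electronic energy at ωB97M-V/def2-TZVP//B3LYP-D3(BJ)/def2-SVP in the gas phase, unless something else is named, and a barrier is counted from the complex of the two partners. I begin with the cost of bending. The electronic distortion energy of partner A at B3LYP-D3(BJ)/def2-SVP in the gas phase, 19.9 kcal/mol, is larger than that of partner B, 16.9 kcal/mol. Against that cost stands an electronic interaction energy of -27.0 kcal/mol between the two distorted partners at the transition state at B3LYP-D3(BJ)/def2-SVP in the gas phase.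

Now the climb itself. The calculation gives a 16.0 kcal/mol barrier in electronic energy above the complex of the two partners at ωB97M-V/def2-TZVP//B3LYP-D3(BJ)/def2-SVP in the gas phase. And the end of the step? The path closes with a -22.3 kcal/mol reaction energy in electronic energy between the minima at the two ends of the path at ωB97M-V/def2-TZVP//B3LYP-D3(BJ)/def2-SVP in the gas phase.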